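Question: for the step `COc1cccc(/[CH:1]=[S+:6]/[O-:8])c1.C[C:5]#[C:3]Br>>COc1cccc([C@H:1]2[S:6][O:8][C:3](Br)=[C:5]2C)c1`, where partner A is `COc1cccc(/[CH:1]=[S+:6]/[O-:8])c1`, which bears C1, S6 and O8, and partner B is `C[C:5]#[C:3]Br`, which bears C3 and C5, which bonds change, how far have they come at the transition state, and how high is the barrier?

Partner A has the HOMO of partner A at -6.1 eV at B3LYP-D3(BJ)/def2-SVP and the LUMO of partner A at -2.6 eV at B3LYP-D3(BJ)/def2-SVP. Partner B has the HOMO of partner B at -6.9 eV at B3LYP-D3(BJ)/def2-SVP and the LUMO of partner B at 0.3 eV at B3LYP-D3(BJ)/def2-SVP. Which filled orbital faces which empty one across the narrower gap? The gap from the HOMO of partner B to the LUMO of partner A at B3LYP-D3(BJ)/def2-SVP, 4.3 eV, is smaller than the gap from the HOMO of partner A to the LUMO of partner B at B3LYP-D3(BJ)/def2-SVP, 6.4 eV.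

The step drawn here, read from left to right, is a 1,3-dipolar cycloaddition of a sulfine (a thiocarbonyl oxide) to an alkyne.

On partner A, C1 carries a hydrogen and an aryl ring with a methoxy group, and it is double-bonded to S6, which bears O8. The drawing puts a positive formal charge on S6 and a negative one on O8. On partner B, a triple bond joins C5, which bears a methyl group, to C3, which bears bromine. Two bonds form, C1-C5 and O8-C3, and they close a ring of five atoms: C1, S6, O8, C3 and C5. C1-S6 drops to a single bond, and the triple bond C5-C3 becomes a double bond. In the product, C3 holds bromine and O8, and C5 holds the methyl group and C1. Do the two new bonds grow at the same pace, or does one run ahead? Where between reactants and product does the transition state lie?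

By bond order is meant the Wiberg bond order in the IAO basis, by charge the IAO charge, at B3LYP-D3(BJ)/def2-SVP.

The optimised transition state has lengths of 2.30 Å for C1-C5 and 2.13 Å for O8-C3 at the transition state. The ring in the product has a C1-C5 distance of 1.52 Å at the product end of the path and an O8-C3 distance of 1.35 Å. The bond order of C1-C5 at the transition state, 0.29, and that of O8-C3, 0.29, are about the same. The bonds within the partners show a bond order of 1.30 for C1-S6 at the transition state, a bond order of 2.41 for C5-C3 and a bond order of 1.15 for S6-O8. C1-C5 has made 29% of its change in bond order, and O8-C3 has made 27% of its change in bond order. At the transition state, C1-C5 and O8-C3 are about equally far along, with a synchronicity of 0.95 at the transition state. Along the path C1-C5 and O8-C3 change together, and along the path the bonds change in one stage. As for the position on the path, on average the two forming bonds stand at 28% of their change in bond order at the transition state, and the transition state is early.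

Which partner gives electrons at this point? The transition state carries a net charge of -0.02 e on partner A at the transition state and a net charge of 0.02 e on partner B at the transition state.

Now the energies: barriers are counted from the separated molecules; unless something else is named they are given in free energy (low modes after Grimme, 1 M), in the gas phase, at ωB97X-D/def2-SVP//B3LYP-D3(BJ)/def2-SVP. What does it cost to bend each partner into shape? The electronic distortion energy of partner A at B3LYP-D3(BJ)/def2-SVP in the gas phase, 9.0 kcal/mol, is smaller than that of partner B, 12.8 kcal/mol. The bent pair has an electronic interaction energy of -10.5 kcal/mol between the two distorted partners at the transition state at B3LYP-D3(BJ)/def2-SVP in the gas phase. How high is the barrier? The calculation gives a barrier in free energy (low modes after Grimme, 1 M) above the separated molecules at ωB97X-D/def2-SVP//B3LYP-D3(BJ)/def2-SVP in the gas phase that comes to 28.9 kcal/mol. Where does the step end? In the calculation, it ends with a reaction energy in free energy (low modes after Grimme, 1 M) between the separate, relaxed molecules of the two sides at ωB97X-D/def2-SVP//B3LYP-D3(BJ)/def2-SVP in the gas phase that comes to -53.6 kcal/mol. The def2-SVP basis is too small for the bonds of oxidised sulfur. For steps much like this one the more reliable ωB97M-V/def2-TZVP puts the reaction energy about 15 kcal/mol higher than ωB97X-D/def2-SVP does, which would make it about -39 kcal/mol in free energy for this step. On the same geometries ωB97M-V/def2-TZVP puts this step's barrier 4.3 kcal/mol higher than ωB97X-D/def2-SVP does.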